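Exam question: what happens, bond by bond and at what energetic cost, in the step `C/[CH:5]=[CH:9]/CC#N.Fc1c(F)c(F)c([C:2](=[O:10])[O:4][OH:1])c(F)c1F>>C[C@@H:5]1[C@@H:9](CC#N)[O:1]1.Fc1c(F)c(F)c([C:2]([OH:10])=[O:4])c(F)c1F`?

C5 carries a methyl group and C9 carries a cyanomethyl group, and these two carbons share a double bond. O1 is the outer oxygen of the peroxy group: it bears H1 and is bonded to O4. O4 is bonded to C2, which also holds the carbonyl oxygen O10 and the pentafluorophenyl ring. Three bonds form, C5-O1, C9-O1 and H1-O10, and two break, O1-H1 and O1-O4. Among the bonds already drawn, C5-C9 drops to a single bond, C2-O10 drops to a single bond and O4-C2 rises to a double bond. The step drawn here, read from left to right, is an epoxidation of an alkene by a peracid (the Prilezhaev reaction).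

The forecaster reasoned that all five bond changes would run through a single transition state with no intermediate, so it expected one stage. The forecaster reasoned that the methyl group would make C5 the more nucleophilic end, which is probably mistaken: a methyl group usually makes the far alkene carbon, here C9, the more nucleophilic one. It argued that the cyano group would pull density away from C9. On the forecaster's reasoning, C5-O1 should therefore change before C9-O1. The forecaster expected the pentafluorophenyl ring to lower the barrier against an ordinary peracid. It expected the cyanomethyl group to raise the barrier slightly. The forecaster expected an early transition state for an exothermic oxygen transfer, with long carbon-oxygen bonds and H1 still largely on O1.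

Now the calculation. The setting, unless another is named: electronic energy, B3LYP-D3(BJ)/def2-SVP, the gas phase, with a barrier measured from the complex of the two partners. Throughout, the bond orders are of Wiberg's kind, in the IAO basis. The atoms to look at are O1, C5 and C9: 4% of the way along the stretch of the path in which the bonds change, the electronic energy at B3LYP-D3(BJ)/def2-SVP in the gas phase lies 8.8 kcal/mol above the complex of the two partners; C5-O1 measures 2.44 Å (bond order 0.06), C9-O1 measures 2.39 Å (0.06), H1-O10 measures 1.73 Å (0.10), O1-H1 measures 0.99 Å (0.75), O1-O4 measures 1.50 Å (0.89).

Do the bonds change together or one after the other? Along the path H1-O10 lags behind O1-O4, and along the path H1-O10 and O1-H1 change together. In figures, O1-O4 has made half of its change by 41% of the stretch of the path in which the bonds change, and O1-H1 has made half of its change by 85% of that stretch. The blind forecast that the path would run in one stage holds: along the path the bonds change in one stage. On the two carbon-oxygen bonds, the forecast that C5-O1 would change before C9-O1 along the path has the numbers leaning against it: they put C9-O1 ahead at the transition state, though not by enough on every measure for a firm call.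

Where does the transition state lie? The transition state comes at 38% of the stretch of the path in which the bonds change. O1-O4 is the bond to follow there: 38% of the way along the stretch of the path in which the bonds change, the electronic energy at B3LYP-D3(BJ)/def2-SVP in the gas phase lies 16.0 kcal/mol above the complex of the two partners; C5-O1 measures 2.14 Å (bond order 0.26), C9-O1 measures 2.06 Å (0.31), H1-O10 measures 1.64 Å (0.14), O1-H1 measures 1.01 Å (0.72), O1-O4 measures 1.82 Å (0.52). From the point at 38% of that stretch the energy has 75.6 kcal/mol yet to fall to the minimum at the product end of the path. Next comes a -59.6 kcal/mol reaction energy in electronic energy between the minima at the two ends of the path at B3LYP-D3(BJ)/def2-SVP in the gas phase.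

How far have the bonds come at the transition state? The blind forecast that the transition state would be early holds: at the transition state the several forming and breaking bonds stand, on average, at 26% of their change in bond order; under 40% counts as early and over 60% as late, so it is early; the per cent of the stretch measures something else, the place on the way. Among the bonds on O1, O1-O4 is further along than O1-H1 at the transition state.

How high is the barrier? The calculation returns a barrier that comes to 24.6 kcal/mol in electronic energy above the complex of the two partners at ωB97M-V/def2-TZVP//B3LYP-D3(BJ)/def2-SVP in the gas phase. On the path itself stands a barrier that comes to 16.0 kcal/mol in electronic energy above the complex of the two partners at B3LYP-D3(BJ)/def2-SVP in the gas phase. The blind forecast of 13.0 kcal/mol for the barrier in electronic energy above the complex of the two partners at B3LYP-D3(BJ)/def2-SVP in the gas phase lies 3.0 kcal/mol under the calculated value.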